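Note to self, start with the ring of atoms in which the bonds change: in `C[C:1](=[O:5])[N:9](N)[CH2:2]O>>C/[C:1]([O:5][CH2:2]O)=[N:9]\N`, C1, O5, C2 and N9 are the reacting atoms, and at the saddle point they form a ring of four atoms. The steps classed with this one are steps that start from one molecule, taken from two public data sets and computed anew; they share one pattern of bonds with it: a carbon-oxygen bond forms, a carbon-nitrogen bond breaks, a carbon-nitrogen single bond becomes a double bond and a carbon-oxygen double bond becomes a single bond. For the class it counts which bonds change and which of them share an atom, nothing else in the molecule; no member has more than 10 non-hydrogen atoms. The reactant is one open-chain molecule built on a carbonyl group. C1 is the carbonyl carbon: it bears a methyl group, a double bond to O5 and a single bond to N9. N9 has three neighbours, namely C1, C2 and the nitrogen of an amino group. C2 is a methylene carbon standing between N9 and a hydroxyl group. O5 is bonded to C1 alone and lies three bonds from C2, through C1 and N9. The new C2-O5 bond forms and C2-N9 breaks. In the same step, C1-O5 drops to a single bond and N9-C1 rises to a double bond. The product has a new neighbourhood at each reacting atom: O5 now bridges C1 and C2, C2 bears O5 and the hydroxyl group, C1 bears the methyl group, O5 and N9, and N9 bears C1 and the amino group. In this class one molecule passes through the saddle point; level, geometries and harmonic frequencies: B3LYP-D3(BJ)/def2-SVP; an ideal gas, 298.15 K, 1 atm; barriers count from the minimum at the reactant end of the path. A free energy of activation holds more than the electronic barrier: the changes in zero-point energy and thermal enthalpy, and the entropy change times minus the temperature. This step's barrier: 61.5 kcal/mol in electronic energy, 58.7 kcal/mol in free energy; the correction is -2.8 kcal/mol. By itself the entropy term is -0.5 kcal/mol: on one molecule's way to the saddle point, translation and nearly all rotation stay as they were. Over 111 counted steps of the class: a median correction of -2.3 kcal/mol, -3.1 kcal/mol to -1.1 kcal/mol for four in five; this step's correction lies inside that range. With 2.3 kcal/mol taken off, the electronic barrier met the barrier in free energy within 1.2 kcal/mol in at least four of five counted steps; the same serves for a further step of the class. Checked on this step itself: 59.2 kcal/mol from the rule, 58.7 kcal/mol from the calculation, a distance of 0.5 kcal/mol, inside the margin.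

How often such an estimate holds was counted on some computed cases of the class; for further cases it may hold less often.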